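Start with what is drawn. The aldehyde `[O:2]=[CH:6]Cc1cc(F)cc(F)c1` has its carbonyl at C6 and O2, and C6 carries a methylene linked to a ring with two fluorines. The diene is `C=C/C=C/Cl` in the chloro member and `C=C/C=C/C(F)(F)F` in the trifluoromethyl member. The chloro reaction as drawn is `Cl/[CH:8]=[CH:4]/[CH:7]=[CH2:3].Fc1cc(F)cc(C[CH:6]=[O:2])c1>>Fc1cc(F)cc(C[C@H:6]2[CH2:3][CH:7]=[CH:4][C@H:8](Cl)[O:2]2)c1`. C3, the bare methylene end of the diene, bonds to C6 and C8 bonds to O2, so a six-membered ring closes. Along the way C7-C4 rises to a double bond, while C3-C7, C4-C8 and C6-O2 each drop to a single bond. The one thing changed is the group on C8, and C8 is itself an atom that gains a bond.

The forecaster reasoned that the carbonyl would draw electrons from the diene, so that the group on C8 should matter to the barrier. It reasoned that chlorine would feed lone pair density into the diene and would steady positive charge at C8. It expected the trifluoromethyl group to pull density away from the diene and to resist any positive charge on C8. The forecaster concluded that the chloro member would have the lower barrier, and it guessed the size of the gap.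

The setting, unless another is named: electronic energy, ωB97M-V/def2-TZVP//B3LYP-D3(BJ)/def2-SVP, the gas phase, with a barrier measured from the separated molecules. The members are compared by their exo transition states, and the endo ones are left out. The blind forecast that the chloro member would have the lower barrier holds: the barrier in electronic energy above the separated molecules at ωB97M-V/def2-TZVP//B3LYP-D3(BJ)/def2-SVP in the gas phase for the trifluoromethyl member, 25.4 kcal/mol, is higher than that for the chloro member, 22.7 kcal/mol. On the size of the gap, the blind forecast of 3.5 kcal/mol for the gap by which the chloro member would lie below the other, both barriers taken in electronic energy above the separated molecules at ωB97M-V/def2-TZVP//B3LYP-D3(BJ)/def2-SVP in the gas phase, came out 0.8 kcal/mol too large, which counts as a hit. Going from the chloro group to the trifluoromethyl group on C8, the barrier in electronic energy above the separated molecules at ωB97M-V/def2-TZVP//B3LYP-D3(BJ)/def2-SVP in the gas phase of the trifluoromethyl member lies 2.7 kcal/mol above that of the chloro member.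

Now the transition states, beginning with the new bond on the carbon that carries the group. C8-O2 at the transition state of the chloro member, 2.08 Å, is longer than that bond at the transition state of the trifluoromethyl member, 2.02 Å. Turn then to the other end of the diene, where C3-C6 at the transition state of the trifluoromethyl member, 2.05 Å, is longer than that bond at the transition state of the chloro member, 2.00 Å. By bond order is meant the Wiberg bond order in the IAO basis, at B3LYP-D3(BJ)/def2-SVP. The mean share of their change in bond order that the two forming bonds have made at the transition state of the chloro member, 40%, and that at the transition state of the trifluoromethyl member, 42%, are about the same. At the transition state of the chloro member, C3-C6 is further along than C8-O2. How evenly do the two new bonds form? The synchronicity at the transition state of the trifluoromethyl member, 0.87, is larger than that at the transition state of the chloro member, 0.75. As for the position of each saddle point on its path, the transition state of the chloro member is early, and the transition state of the trifluoromethyl member is central.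

Now the far end of the path. The reaction energy in electronic energy between the separate, relaxed molecules of the two sides at ωB97M-V/def2-TZVP//B3LYP-D3(BJ)/def2-SVP in the gas phase for the trifluoromethyl member, -29.8 kcal/mol, is higher than that for the chloro member, -34.2 kcal/mol. One more pair of barriers remains: the barrier in electronic energy above the separated molecules at B3LYP-D3(BJ)/def2-SVP in the gas phase for the trifluoromethyl member, 19.0 kcal/mol, is higher than that for the chloro member, 16.9 kcal/mol.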